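`O=[S:8]1(=O)[CH2:6][C:7](c2ccco2)=[CH:2][C@H:4]1c1ccccc1`

A: Start with the drawn structures. Each reactant is a five-membered ring holding one sulfur atom with two oxygens on it.

B: And the groups around the reacting atoms?

A: The sulfur is S8. Its neighbours are C4, which carries a phenyl group, and C6, a methylene. C6-S8 and C4-S8 break. Sulfur dioxide departs and a diene remains.

B: Where does the change sit?

A: On C7, which is next to C6 and joined to C2 by the ring double bond. The 2-furyl member, `O=[S:8]1(=O)[CH2:6][C:7](c2ccco2)=[CH:2][C@H:4]1c1ccccc1`, has that group on C7, and the fluoro member, `O=[S:8]1(=O)[CH2:6][C:7](F)=[CH:2][C@@H:4]1c1ccccc1`, has a fluorine there. C7 holds no bond to sulfur.

B: What would one expect from the structures alone?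

A: The forecaster reasoned that the group on C7 would act through the pi system. It expected the 2-furyl ring to conjugate with the developing C6-C7 double bond at the transition state. The forecaster thought the fluoro group would offer little stabilisation there. The forecaster judged the group remote from the breaking bonds, and it expected a modest gap. The forecaster concluded that the 2-furyl member would have the lower barrier. For the energies, barriers are counted from the reactant at its lowest located minimum; unless something else is named they are given in electronic energy, in the gas phase, at ωB97M-V/def2-TZVP//B3LYP-D3(BJ)/def2-SVP. The blind forecast that the 2-furyl member would have the lower barrier does not hold: the barrier in electronic energy above the reactant at its lowest located minimum at ωB97M-V/def2-TZVP//B3LYP-D3(BJ)/def2-SVP in the gas phase for the fluoro member, 28.0 kcal/mol, is lower than that for the 2-furyl member, 30.0 kcal/mol. On the width of the gap, the blind forecast of 1.5 kcal/mol for the gap by which the 2-furyl member would lie below the other, both barriers taken in electronic energy above the reactant at its lowest located minimum at ωB97M-V/def2-TZVP//B3LYP-D3(BJ)/def2-SVP in the gas phase, came out 3.5 kcal/mol too large.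

B: Read from one member to the other, what does the group on C7 do?

A: In the calculation, the barrier in electronic energy above the reactant at its lowest located minimum at ωB97M-V/def2-TZVP//B3LYP-D3(BJ)/def2-SVP in the gas phase of the 2-furyl member lies 2.0 kcal/mol above that of the fluoro member.

B: Then the transition states. C6 stands beside the changed carbon, so what is the length of C6-S8?

A: In the optimised structures, C6-S8 at the transition state of the 2-furyl member, 2.04 Å, is shorter than that bond at the transition state of the fluoro member, 2.13 Å.

B: And the bond at the far side of the ring, on the carbon with the phenyl group?

A: For that one, C4-S8 at the transition state of the fluoro member, 2.44 Å, is shorter than that bond at the transition state of the 2-furyl member, 2.49 Å.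

B: What of the two bonds inside each member?

A: By bond order is meant the Wiberg bond order in the IAO basis, at B3LYP-D3(BJ)/def2-SVP. At the transition state of the fluoro member, C6-S8 is less advanced than C4-S8, and at the transition state of the 2-furyl member, C6-S8 is less advanced than C4-S8.

B: How far have they come on average, and how evenly?

A: The mean share of their change in bond order that the two breaking bonds have made at the transition state of the fluoro member, 50%, and that at the transition state of the 2-furyl member, 48%, are about the same. As for evenness, the synchronicity at the transition state of the fluoro member, 0.79, is larger than that at the transition state of the 2-furyl member, 0.64. On the position along the path, the transition state is central in both members.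

B: Where does each step end?

A: As computed, the reaction energy in electronic energy between the separate, relaxed molecules of the two sides at ωB97M-V/def2-TZVP//B3LYP-D3(BJ)/def2-SVP in the gas phase for the 2-furyl member, 17.7 kcal/mol, is higher than that for the fluoro member, 10.6 kcal/mol.

B: And the energies at the level used for the geometries?

A: There, the barrier in electronic energy above the reactant at its lowest located minimum at B3LYP-D3(BJ)/def2-SVP in the gas phase for the fluoro member, 14.6 kcal/mol, is lower than that for the 2-furyl member, 15.9 kcal/mol.

B: Does the C6-S8 distance go along with the barrier here?

A: In this pair the lower barrier in electronic energy above the reactant at its lowest located minimum at ωB97M-V/def2-TZVP//B3LYP-D3(BJ)/def2-SVP in the gas phase goes with the longer C6-S8 distance at the transition state.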